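`O=[S@@:5]1[CH2:1][CH:8]=[CH:7][C@H:6](C2CCC2)[O:9]1`

C6 carries the cyclobutyl group and is bonded to the ring oxygen O9. Its other ring neighbour is C7, which shares the ring double bond with C8. S5 sits between O9 and the methylene carbon C1, and it carries a second oxygen outside the ring. C1 is bonded to C8, so the ring closes with six atoms. Written out, the step is `O=[S@@:5]1[CH2:1][CH:8]=[CH:7][C@H:6](C2CCC2)[O:9]1>>O=[S:5]=[O:9].C1CC(/[CH:6]=[CH:7]/[CH:8]=[CH2:1])C1`.

As drawn, from left to right, this step is a retro-hetero-Diels-Alder loss of sulfur dioxide from a sultine to a diene.

Going across the arrow, two bonds break, C1-S5 and C6-O9. C8-C7 drops to a single bond. C1-C8 rises to a double bond, and so does C7-C6. O9-S5 rises to a double bond as well, which leaves sulfur dioxide as one product. The cyclobutyl group stays on C6, at one end of the new diene.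

What should this cost, judging from the structures alone? The forecaster reasoned that the balance would set two sulfur-oxygen double bond units and a conjugated diene against two lost sigma bonds. The forecaster reasoned that the step should be uphill in electronic energy. The forecaster reasoned that the alkyl substituent should trim that climb. The barrier would come from breaking two bonds in a pericyclic sense, with a weak sulfinate oxygen as leaving group.

Now the energies. Energies are given in electronic energy at ωB97M-V/def2-TZVP//B3LYP-D3(BJ)/def2-SVP in the gas phase, unless something else is named, and a barrier is counted from the reactant at its lowest located minimum.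

For the climb to the saddle point, the calculation finds a barrier in electronic energy above the reactant at its lowest located minimum at ωB97M-V/def2-TZVP//B3LYP-D3(BJ)/def2-SVP in the gas phase that comes to 22.7 kcal/mol. The blind forecast of 25.0 kcal/mol for the barrier in electronic energy above the reactant at its lowest located minimum at ωB97M-V/def2-TZVP//B3LYP-D3(BJ)/def2-SVP in the gas phase came out 2.3 kcal/mol too high.

Next, the starting point of the count. The end of the path itself is a zero worth noting, and from there the step has a barrier in electronic energy above the minimum at the reactant end of the path at ωB97M-V/def2-TZVP//B3LYP-D3(BJ)/def2-SVP in the gas phase that comes to 22.7 kcal/mol.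

Then the level of theory, on the same structures. With the saddle point and the minima on both sides kept as optimised at B3LYP-D3(BJ)/def2-SVP, the barrier in electronic energy above the reactant at its lowest located minimum in the gas phase comes to 19.1 kcal/mol at B3LYP-D3(BJ)/def2-SVP, 17.3 kcal/mol at B3LYP/6-31G(d), 13.4 kcal/mol at B3LYP-D3(BJ)/def2-TZVP, 27.2 kcal/mol at M06-2X/6-31G(d) and 22.7 kcal/mol at ωB97M-V/def2-TZVP. Shift by shift, going from B3LYP-D3(BJ)/def2-SVP to B3LYP/6-31G(d)//B3LYP-D3(BJ)/def2-SVP, in electronic energy in the gas phase, lowers the barrier, counted from the reactant at its lowest located minimum, by 1.8 kcal/mol. The next entry in my notes: going from B3LYP-D3(BJ)/def2-SVP to B3LYP-D3(BJ)/def2-TZVP//B3LYP-D3(BJ)/def2-SVP, in electronic energy in the gas phase, lowers the barrier, counted from the reactant at its lowest located minimum, by 5.7 kcal/mol. A third shift belongs here too: going from B3LYP-D3(BJ)/def2-SVP to M06-2X/6-31G(d)//B3LYP-D3(BJ)/def2-SVP, in electronic energy in the gas phase, raises the barrier, counted from the reactant at its lowest located minimum, by 8.1 kcal/mol.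

Where does the step lead? The path ends with a reaction energy in electronic energy between the minima at the two ends of the path at ωB97M-V/def2-TZVP//B3LYP-D3(BJ)/def2-SVP in the gas phase that comes to 7.2 kcal/mol. The geometry's own level has a reaction energy in electronic energy between the minima at the two ends of the path at B3LYP-D3(BJ)/def2-SVP in the gas phase that comes to 7.8 kcal/mol. The two sides, taken apart, show a reaction energy in electronic energy between the separate, relaxed molecules of the two sides at ωB97M-V/def2-TZVP//B3LYP-D3(BJ)/def2-SVP in the gas phase that comes to 8.7 kcal/mol. The blind forecast of 5.0 kcal/mol for the reaction energy in electronic energy between the separate, relaxed molecules of the two sides at ωB97M-V/def2-TZVP//B3LYP-D3(BJ)/def2-SVP in the gas phase came out 3.7 kcal/mol too low.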